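How close do the two carbons of the new bond stand at the transition state, and what does reaching it cost? The reaction as drawn is `C[C@H]1[C@H](NCc2cc([CH:3]=[CH2:6])cs2)C[C@H]2C[C@@H]1C2(C)C.C[CH:2]C>>C[C@H]1[C@H](NCc2cc([CH:3][CH2:6][CH:2](C)C)cs2)C[C@H]2C[C@@H]1C2(C)C`. In kind, the step is an addition of a carbon radical to the methylene carbon of a vinyl arene. The substrate carries a vinyl group on a thiophene ring: C3 is bonded to a ring carbon and joined by a double bond to C6, the methylene end. Elsewhere on the ring, a methylene group links to a secondary amine, whose nitrogen bears a bicyclic group. In the isopropyl radical, the radical centre C2 carries two methyl groups. One bond forms, C6-C2, and C6-C3 turns into a single bond. In the product the radical centre is C3, next to the ring, and C6 stands between C3 and C2.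

Several questions are open. How far apart are C6 and C2 at the transition state, and what length does C6-C3 have there? How large is the barrier, and where does the step finish?

In the reactant the double bond has C6-C3 measuring 1.33 Å in the path's first minimum. The transition state has C6-C2 of length 2.34 Å at the saddle, with a C6-C3 length of 1.35 Å at the saddle point. The optimised product has C6-C2 measuring 1.55 Å at the path's product end, with C6-C3 of length 1.49 Å at the product end of the path.

Now the energies. For these, the measure is gas-phase electronic energy, from the complex of both partners. Behind the energies and coordinates stands OrbMol v2 (a neural network potential). The two partners face a barrier of 5.4 kcal/mol. The step closes with a -30.1 kcal/mol reaction energy, between the path's two minima. Just one starting arrangement and conformer of the partners was followed. The potential mimics ωB97M-V/def2-TZVPD.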